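Around the reacting atoms of `C/[N:2]=[C:3](\c1cccc(Cl)c1)[O:1][c:6]1ccccc1>>C[N:2]([C:3](c1cccc(Cl)c1)=[O:1])[c:6]1ccccc1` sit three groups: a methyl group on N2, a meta-chlorophenyl ring on C3, and an unsubstituted phenyl ring on O1, attached through its ring carbon C6. As drawn, from left to right, this step is a Chapman rearrangement. The molecule on the left is an imidate: C3 stands between a double bond to N2 and a single bond to O1, and O1 links C3 to the phenyl ring at C6. Across the N2-C3 double bond, as drawn, the methyl group lies trans to O1 and cis to the chlorinated ring. C6 has two ring neighbours in the phenyl ring, and its third neighbour in the reactant is O1. The chlorine sits meta to the ring carbon attached to C3, and neither it nor the methyl carbon takes part in a bond change. Both molecules are neutral, with no formal charge on any atom, and they are isomers: one molecule on the left gives one molecule on the right, and no hydrogen changes place. The four atoms C6, O1, C3 and N2 carry every change, and the atoms beyond them keep their bonds as drawn. The phenyl ring changes its point of attachment from O1 to N2, still through C6: C6-O1 breaks and C6-N2 forms. In the same step, O1-C3 rises to a double bond and C3-N2 drops to a single bond. The product is a tertiary amide: N2 now bears three carbons, namely the methyl carbon, C3 and C6, and C3 now bears a carbonyl oxygen, O1, beside its chlorinated ring. Both barriers are electronic energies in the gas phase, counted from the reactant at its lowest located minimum, on geometries from B3LYP-D3(BJ)/def2-SVP. The barrier of this step: 43.5 kcal/mol at M06-2X/def2-TZVP; 40.8 kcal/mol at ωB97M-V/def2-TZVP; the move, -2.7 kcal/mol. The 102 steps of its class computed alike show -3.0 kcal/mol in the median for that change, eight of ten between -3.7 kcal/mol and -2.7 kcal/mol: this step lies at the upper edge of that span. For a next step of this class computed alike: add the class's median to the barrier at M06-2X/def2-TZVP and allow for 0.7 kcal/mol: so near the sum came to the barrier at ωB97M-V/def2-TZVP in eight of ten or more of these steps. Held against this step: the sum, 40.5 kcal/mol, lies 0.3 kcal/mol from the barrier at ωB97M-V/def2-TZVP, 40.8 kcal/mol: inside the allowance.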